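`COc1ccc([C:6]2=[C:9](Cl)[CH2:3][O:1][C:8](=O)[CH2:4]2)cc1>>COc1ccc([C:6]([C:9](Cl)=[CH2:3])=[CH2:4])cc1.O=[C:8]=[O:1]`

`CO[C:6]1=[C:9](Cl)[CH2:3][O:1][C:8](=O)[CH2:4]1>>CO[C:6]([C:9](Cl)=[CH2:3])=[CH2:4].O=[C:8]=[O:1]`

The two reactions drawn here belong to one class: read from left to right, each is a retro-hetero-Diels-Alder loss of carbon dioxide from a 3,6-dihydro-2-pyranone to a diene.

What stays the same in both reactions is the ring: each reactant is a six-membered cyclic ester holding one ring oxygen, one carbonyl group, two methylene groups and one carbon-carbon double bond. Its atoms run C6, C9, C3, O1, C8, C4 and back to C6. C6-C9 is the ring double bond, and C9 carries a chlorine atom. C3 is the methylene carbon between C9 and O1, C4 the methylene carbon between C8 and C6, and C8 the carbonyl carbon. Two ring bonds break, C4-C8 and C3-O1, and no bond forms between atoms that were unconnected. C6-C9 drops to a single bond, while C4-C6, C9-C3 and O1-C8 each rise to a double bond. Each reaction gives two products. C8 departs with O1 and its carbonyl oxygen as carbon dioxide. The four remaining ring carbons form the diene chain C3, C9, C6, C4, with methylene ends at C3 and C4 and the chlorine atom still on C9. The one group that is changed sits on C6: the 4-methoxyphenyl member has a 4-methoxyphenyl group there, bound through a ring carbon, and the methoxy member has a methoxy group, bound through its oxygen. C6 is bonded directly to C4, an end of the breaking C4-C8, and is itself an end of neither breaking bond. In the diene the group remains on C6, an inner carbon of the chain.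

Either member's barrier starts from the reactant at its lowest located minimum; one set of geometries, from B3LYP-D3(BJ)/def2-SVP, serves both levels; no lower barrier is named where the two lie within 1.0 kcal/mol; the barriers are given in electronic energy, in the gas phase.

The 4-methoxyphenyl member's barrier stands at 39.1 kcal/mol and the methoxy member's at 33.3 kcal/mol at B3LYP/def2-SVP; between the two lies a gap of 5.8 kcal/mol, the methoxy member being the lower.

The 4-methoxyphenyl member comes to a barrier of 37.5 kcal/mol at B3LYP-D3(BJ)/def2-SVP, the methoxy member to one of 32.5 kcal/mol; between the two lies a gap of 5.0 kcal/mol, the methoxy member being the lower.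

The change from B3LYP/def2-SVP to B3LYP-D3(BJ)/def2-SVP moves the 4-methoxyphenyl member's barrier by -1.6 kcal/mol and the methoxy member's by -0.8 kcal/mol; the gap between the two, counted as the methoxy member's barrier less the 4-methoxyphenyl member's, changes from -5.8 kcal/mol to -5.0 kcal/mol, by 0.8 kcal/mol.

Among 387 counted pairs that 306 reactions of the class form, barriers move by 0.9 kcal/mol in the median, gaps by 0.4 kcal/mol, each taken without its sign; in eight of ten pairs the gap moves by 1.0 kcal/mol at most; 253 of the pairs have a gap that is called at B3LYP/def2-SVP: at B3LYP-D3(BJ)/def2-SVP the order is kept in 236 of these, turned round in none and too close to call in 17; the count takes in this pair too.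

For a further pair of this class, the gap at B3LYP-D3(BJ)/def2-SVP is estimated as the gap at B3LYP/def2-SVP, plus or minus 1.0 kcal/mol in eight cases of ten; the barriers themselves move at least twice as far: 0.9 kcal/mol in the median against 0.4 kcal/mol; these numbers are on the change of level alone, not on how true either level is.

Here the gap moves by 0.8 kcal/mol, which is within the allowance of 1.0 kcal/mol; the pair's order holds: the methoxy member has the lower barrier at B3LYP/def2-SVP and at B3LYP-D3(BJ)/def2-SVP.

How often such an estimate holds was counted on some computed cases of the class; for further cases it may hold less often.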